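Read off the structures as drawn, `CC[C:6](=[O:1])/[C:3](C(F)(F)F)=[C:8](/C)[O:9][C:7](C)=O>>CC/[C:6]([O:1][C:7](C)=O)=[C:3](\C(F)(F)F)[C:8](C)=[O:9]`, a trifluoromethyl group sits on C3, an ethyl group on C6 and a methyl group on C8. The step drawn here, read from left to right, is a 1,5-shift of an acyl group between the two oxygens of an enol ester of a 1,3-dicarbonyl compound.

The reactant is an unsaturated ketone: C6 is a carbonyl carbon, double-bonded to O1 and joined by a single bond to C3, and C3 is double-bonded to C8. C8 carries O9 beside its methyl group, and O9 is the ester oxygen that links this enol carbon to C7. C7 is the carbonyl carbon of the acetyl group, with a methyl group and a doubly bonded oxygen of its own; that methyl group and that oxygen keep their bonds to C7 on both sides of the reaction. The reacting atoms run O1, C6, C3, C8, O9, with C7 bonded at the O9 end of that chain. Both molecules are neutral and open-chain as drawn.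

The acetyl group changes its oxygen partner: the O9-C7 bond breaks and the new O1-C7 bond forms. Along the chain between the two oxygens, the C6-C3 bond rises to a double bond and the C3-C8 bond drops to a single bond. The O1-C6 bond drops to a single bond, and the C8-O9 bond rises to a double bond. New in the product `CC/[C:6]([O:1][C:7](C)=O)=[C:3](/[C:8](C)=[O:9])C(F)(F)F` is an enol ester at C6, which now bears the ethyl group and the acyl-carrying oxygen O1, and a ketone at C8, which now bears the methyl group and O9 as its carbonyl oxygen. C3 now bears the trifluoromethyl group, the double bond to C6 and a single bond to C8.

Electronic energies in the gas phase, barriers from the reactant at its lowest located minimum; both levels on geometries from B3LYP-D3(BJ)/def2-SVP. This step's barrier reads 10.1 kcal/mol at B3LYP-D3(BJ)/def2-SVP and 10.0 kcal/mol at B3LYP-D3(BJ)/def2-TZVP, a move by -0.1 kcal/mol. Among the 160 steps of its class computed alike the median move is -0.1 kcal/mol; between -0.5 kcal/mol and +0.7 kcal/mol lie eight of ten: this step lies inside that span. The class's median move, -0.1 kcal/mol, is small: what counts on a next step of this class computed alike is the allowance: the barrier at B3LYP-D3(BJ)/def2-SVP with the median added came within 0.8 kcal/mol of the barrier at B3LYP-D3(BJ)/def2-TZVP in eight of ten or more of these steps. Held against this step: the sum, 10.0 kcal/mol, lies 0.0 kcal/mol from the barrier at B3LYP-D3(BJ)/def2-TZVP, 10.0 kcal/mol: inside the allowance.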